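An amino group sits on a reacting carbon in each partner of `C[C:8](N)=[CH2:4].C=[C:7]=[CH:2][CH2:6]N>>C=[C:7](/[CH:2]=[CH:6]\N)[C:8](C)(N)[CH3:4]`. The steps classed with this one are steps that start from two molecules, taken from a public data set and computed anew; they share one pattern of bonds with it: a carbon-carbon bond forms, a carbon-hydrogen bond forms, a carbon-hydrogen bond breaks, a carbon-carbon single bond becomes a double bond and two carbon-carbon double bonds become single bonds. In the steps of one class the same bonds change and the same ones share an atom; the members have at most 10 non-hydrogen atoms. In `[CH2:4]=[C:8](C)N`, an enamine, C8 carries the amino group and a methyl group and is double-bonded to the methylene end C4. The other molecule, `C=[C:7]=[CH:2][CH2:6]N`, is an allene: C7 is its central carbon, with an unlabelled methylene on one side and C2 on the other. C2 bears one hydrogen and links to C6, and C6 carries the amino group, H6 and one further hydrogen. H6 changes carbon: C6-H6 breaks and C4-H6 forms. C8-C7 forms between the two molecules. C8-C4 drops to a single bond, C7-C2 drops to a single bond, and C2-C6 rises to a double bond. At the saddle point the reacting atoms form a ring of six atoms: C8, C4, H6, C6, C2 and C7. In the product, `C=[C:7](/[CH:2]=[CH:6]\N)[C:8](C)([CH3:4])N`, C8 bears the amino group, C7 and two methyl groups, one of them C4 with the former H6 on it. C7 and the amino group on C6 stand on the same side of the new C2-C6 double bond. The geometries come from B3LYP-D3(BJ)/def2-SVP; the barriers, electronic energies in the gas phase, count from the separated molecules. Between M06-2X/def2-TZVP and ωB97M-V/def2-TZVP this step's barrier moves by +1.6 kcal/mol: from 38.9 kcal/mol to 40.5 kcal/mol. That move has a median of +1.1 kcal/mol in its class (41 steps computed alike) and runs from +0.5 kcal/mol to +1.5 kcal/mol in eight of ten: this step lies over the upper end of that span. Take the barrier at M06-2X/def2-TZVP of a next step computed alike and add the median of its class; the barrier at ωB97M-V/def2-TZVP should lie within 0.6 kcal/mol of that: in the class itself that held for eight of ten or more of the steps. This step itself: 38.9 kcal/mol at M06-2X/def2-TZVP against 40.5 kcal/mol at ωB97M-V/def2-TZVP, 1.6 kcal/mol apart; with the median added 40.0 kcal/mol, 0.5 kcal/mol apart: within the allowance; that allowance is the span's longer side from the median: a step can lie beyond the end nearer the median and within the allowance. This step is one of the 41 steps counted.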